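`C[C:4](=O)[O:2]/[C:1](C)=[CH:3]\[C:5](C1CCC1)=[O:6]`

Read as drawn, the reacting atoms carry these groups: C1 bears a methyl group, C3 one hydrogen, C5 a cyclobutyl group, and C4 a methyl group and a carbonyl oxygen. The labelled reaction is `C[C:4](=O)[O:2]/[C:1](C)=[CH:3]\[C:5](C1CCC1)=[O:6]>>C[C:4](=O)[O:6]/[C:5](C1CCC1)=[CH:3]\[C:1](C)=[O:2]`. The step drawn here, read from left to right, is a 1,5-shift of an acyl group between the two oxygens of an enol ester of a 1,3-dicarbonyl compound.

In the reactant, C1 and C3 are joined by a double bond, and C1 also carries O2, the ester oxygen on the enol side. O2 is bonded to C4, the carbonyl carbon of the acetyl group. C3 is bonded to C5, a ketone carbon with a double bond to O6. The double bond between C1 and C3 is drawn with O2 and C5 cis to each other. The chain O2, C1, C3, C5, O6 links the two oxygens through three carbons, and C4 stands on one end of that chain.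

At C4, O6-C4 forms and O2-C4 breaks. Within the chain, C5-C3 rises to a double bond and C1-O2 rises to a double bond, while O6-C5 drops to a single bond and C3-C1 drops to a single bond. C4 keeps its methyl group and its carbonyl oxygen, and C3 keeps its hydrogen. The cyclobutyl ring has four carbon atoms, and none of its bonds changes.

In the product, `C[C:1](=[O:2])/[CH:3]=[C:5](\[O:6][C:4](C)=O)C1CCC1`, the acetyl group stands on O6, and C1 is a ketone carbon bearing its methyl group. C1 and C5 bear different groups, so the two sides of the reaction are distinct isomers.

Barriers from the reactant at its lowest located minimum, in electronic energy, in the gas phase, on geometries optimised at B3LYP-D3(BJ)/def2-SVP. +1.8 kcal/mol: by so much this step's barrier moves from B3LYP-D3(BJ)/def2-SVP, 12.1 kcal/mol, to ωB97M-V/def2-TZVP, 13.9 kcal/mol. That move has a median of +1.8 kcal/mol in its class (160 steps computed alike) and runs from +1.0 kcal/mol to +2.9 kcal/mol in eight of ten: this step lies inside that span. A next step of this class computed alike: its barrier at B3LYP-D3(BJ)/def2-SVP plus the class's median, give or take 1.1 kcal/mol, is what to expect at ωB97M-V/def2-TZVP: it held in eight of ten or more of these steps. For this step too the sum came within the allowance: 13.9 kcal/mol, 0.0 kcal/mol from its barrier at ωB97M-V/def2-TZVP.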